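`COC[C:2](=O)[O:7]/[CH:1]=[CH:9]\[C:3](C)=[O:6]>>COC[C:2](=O)[O:6]/[C:3](C)=[CH:9]\[CH:1]=[O:7]`

`C[C:3](=[O:6])/[CH:9]=[CH:1]\[O:7][CH:2]=O>>C/[C:3]([O:6][CH:2]=O)=[CH:9]/[CH:1]=[O:7]`

The two reactions shown share their class: either one, taken from left to right as drawn, is a 1,5-shift of an acyl group between the two oxygens of an enol ester of a 1,3-dicarbonyl compound.

One group separates the two reactions. The methoxymethyl member is the one drawn first, the hydrogen member the one drawn second. On the left-hand side of each stands an enol ester with a ketone at the other end of its carbon chain: C1 carries the ester oxygen O7, and C3 is the ketone carbon with O6. On the right-hand side stands an isomer of that molecule, again an enol ester, now with the ester oxygen O6 on C3 and with C1 as an aldehyde carbon bearing O7. Both members change the same bonds. O6-C2 forms and O7-C2 is lost. C3-C9 rises to a double bond and C1-O7 rises to a double bond, while O6-C3 drops to a single bond and C9-C1 drops to a single bond. The varied group stands on C2, the carbon whose bonds to O6 and O7 change, on the left-hand side and on the right-hand side alike. In the methoxymethyl member that position carries a methoxymethyl group, attached through its methylene carbon; in the hydrogen member it carries a hydrogen.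

Right-hand side less left-hand side, taken between the reactant and the product, each at its lowest located minimum: that is either member's reaction energy; lower means more negative or less positive, and a lower member is named only where the two differ by more than 1.0 kcal/mol; neither kind of energy has structures of its own: structures and harmonic frequencies are those of B3LYP-D3(BJ)/def2-SVP; the level B3LYP-D3(BJ)/def2-SVP and the gas phase are common to the four reaction energies; in the zero-point-corrected energy each molecule's electronic energy is raised by the zero-point energy of its harmonic vibrations. Taken in electronic energy, the reaction energy is 0.4 kcal/mol in the methoxymethyl member's case and 2.7 kcal/mol in the hydrogen member's: a difference of 2.3 kcal/mol, and the methoxymethyl member lies lower. In the zero-point-corrected energy the methoxymethyl member shows a reaction energy of 0.1 kcal/mol, the hydrogen member one of 2.3 kcal/mol: the methoxymethyl member is lower in reaction energy by 2.2 kcal/mol. Subtracting the methoxymethyl member's reaction energy from the hydrogen member's gives the energy of a formal exchange: the hydrogen member's reaction forwards, the methoxymethyl member's backwards. The shifts from electronic energy to the zero-point-corrected energy are -0.3 kcal/mol (the methoxymethyl member) and -0.4 kcal/mol (the hydrogen member): the difference goes from +2.3 kcal/mol to +2.2 kcal/mol, a change of 0.1 kcal/mol. In this class, where 294 pairs of 224 reactions are counted, one reaction energy shifts by 0.3 kcal/mol and a pair's difference by 0.1 kcal/mol (median sizes); in eight pairs out of ten the difference changes by 0.3 kcal/mol at most; ranking is possible in electronic energy for 76 pairs: in the zero-point-corrected energy the ranking comes out the same in 69, opposite in none, too close to call in 7; this pair was itself counted. Given a further pair from this class, estimate the difference in the zero-point-corrected energy by the one in electronic energy; eight times out of ten the two lie within 0.3 kcal/mol; the ranking is kept in 69 of 76 ranked pairs; for a single reaction energy the median shift is 0.3 kcal/mol, two times the difference's 0.1 kcal/mol or more; agreement between the two settings is counted; the accuracy of the harmonic treatment is a separate matter. This pair's own difference changes by 0.1 kcal/mol between the two settings, within the rule's 0.3 kcal/mol; the methoxymethyl member stays the lower member, in electronic energy and in the zero-point-corrected energy.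

How often such an estimate holds was counted on some computed cases of the class; for further cases it may hold less often.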